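I start where the forecaster started, with this drawing: `c1(OC)c2c(cco2)c(OC)c(c1)/[CH:7]=[CH:5]/C(O)=O.C1[CH:8]=[CH:3][CH:1]=[CH:6]1>>[C@@H:7]1([C@H:5](C(=O)O)[C@H:8]2C[C@@H:6]1[CH:1]=[CH:3]2)c1cc(c2c(cco2)c1OC)OC`. The forecaster was shown the drawings, the bonds that change, the method and what was asked, and no number.

The forecaster reasoned that the carboxylic acid group should make the alkene a moderately good electron acceptor. It thought a plain acrylic acid would react quite readily with this diene. It reasoned that the benzofuran ring and its methoxy groups should donate into the alkene here. The forecaster argued that this donation would make the alkene less electrophilic. It expected that conjugation to be partly given up at the transition state. It also expected the aryl group and its ortho methoxy group to obstruct approach at C7. The forecaster concluded that this substrate should meet a higher barrier than the plain acid would.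

Now the geometry, step by step. The forecaster reasoned that a plain acrylic acid would form the bond at its beta carbon well ahead of the other. It argued that the aryl group on C7 would oppose that bias in two ways. The group should obstruct approach to C7, and it should reduce the electrophilic character there. The forecaster judged that the aryl group could also stabilise benzylic character at C7 and that the acid group could stabilise charge at C5. It concluded that obstruction and donation should win narrowly. It expected both new bonds to lie in the usual range, with C5-C8 slightly shorter and C7-C6 slightly longer.

I leave the forecast there and read the drawing myself. Two bonds form: C7-C6 and C5-C8. C7-C5, C6-C1 and C3-C8 each drop to a single bond, and C1-C3 becomes a double bond. The drawing shows a Diels-Alder reaction.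

I need an energy now. Numbers mean gas-phase electronic energy, counted from the complex of the two partners. Both geometries and energies rest on OrbMol v2, which is a neural network potential. The potential stands in for ωB97M-V with def2-TZVPD. Geometries and energies both include a correction from a small network taught on like steps at the potential's target DFT level.

How high is the climb? The computation finds an activation barrier of 19.3 kcal/mol. The blind forecast of 20.0 kcal/mol for the barrier turned out 0.7 kcal/mol too high. For the step as a whole, I note an energy of reaction of -19.3 kcal/mol between the two end minima. The barrier counts from a single conformer and arrangement of the partners, and a lower one may exist.

Next, the bonds. GFN2-xTB yielded charges and Wiberg bond orders. The bonds that form show a C7-C6 bond order of 0.37 in the transition structure and a C5-C8 bond order of 0.29. The alkene carbons share a C7-C5 bond order of 1.40. Around the cyclopentadiene I read a C6-C1 bond order of 1.43, a C1-C3 bond order of 1.41 and a C3-C8 bond order of 1.47.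

Now the distances. The product has a C7-C6 separation of 1.57 Å at the end of the path and a C5-C8 distance of 1.57 Å at the product end. The transition state has C7-C6 measuring 2.11 Å. The guess of 2.27 Å for C7-C6 ended up 0.16 Å too long. The other new bond shows C5-C8 measuring 2.26 Å at the saddle point. The guess of 2.20 Å for C5-C8 turned out 0.06 Å too short. The carbonyl group on the alkene lies under the diene (endo), and the other approach is not told here.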